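`NC(=O)C#[C:1][C:2]#[N:4]`

Two bonds carry this step. C1-N4 forms and C1-C2 breaks. I start from `NC(=O)C#[C:1][C:2]#[N:4]`. C1 is an alkyne carbon. It holds the cyano group through C2, and N4 is the outer end of that group. In `NC(=O)C#[C:1][N+:4]#[C-:2]` the same two atoms are still joined, but now N4 is attached to C1 and C2 is the free end. The drawing puts a positive formal charge on N4 and a negative one on C2. The amide group and the alkyne are drawn alike on both sides, so I leave them alone.

How does the group turn round? C1, C2 and N4 are the only reacting atoms. At the saddle point they form a ring of three atoms. I commit to that as the shape of the crossing.

Now I need energies, and a convention comes with them: barriers are counted from the minimum at the reactant end of the path; unless something else is named they are given in electronic energy, in the gas phase, at B3LYP-D3(BJ)/def2-SVP. The saddle point and the minima on both sides were optimised there. Each other level is a single point on those geometries.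

My questions are plain. How high is the barrier at the geometry's own level? What does the same functional give once the dispersion term is left out? What does the other functional with the other basis set give? What does the reaction energy do across the same levels?

Barriers go in front. The calculation says that on the geometries optimised at B3LYP-D3(BJ)/def2-SVP, the saddle point's and those of the minima on both sides, the barrier in electronic energy above the minimum at the reactant end of the path in the gas phase comes to 66.1 kcal/mol at B3LYP/def2-SVP, 61.8 kcal/mol at ωB97M-V/def2-TZVP and 65.9 kcal/mol at B3LYP-D3(BJ)/def2-SVP.

Next I turn to the two ends of the path. At the geometry's own level the calculation gives a reaction energy of 23.6 kcal/mol in electronic energy between the minima at the two ends of the path at B3LYP-D3(BJ)/def2-SVP in the gas phase. With the dispersion term left out it gives a reaction energy of 23.8 kcal/mol in electronic energy between the minima at the two ends of the path at B3LYP/def2-SVP//B3LYP-D3(BJ)/def2-SVP in the gas phase. The remaining level gives a reaction energy of 23.8 kcal/mol in electronic energy between the minima at the two ends of the path at ωB97M-V/def2-TZVP//B3LYP-D3(BJ)/def2-SVP in the gas phase.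

Now the shifts of the barrier. For the dispersion term, at B3LYP-D3(BJ)/def2-SVP, in electronic energy, the D3(BJ) dispersion term moves the barrier, counted from the minimum at the reactant end of the path, by 0.1 kcal/mol, which counts as about the same. For the change of functional and basis set, going from B3LYP-D3(BJ)/def2-SVP to ωB97M-V/def2-TZVP//B3LYP-D3(BJ)/def2-SVP, in electronic energy in the gas phase, lowers the barrier, counted from the minimum at the reactant end of the path, by 4.1 kcal/mol.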